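`N[C:1](N)=[NH:8].C=[CH:9]C`

Which of the bonds C9-C1, H9-N8, C9-H9 and C1-N8 have to be made, and which broken, in `N[C:1](N)=[NH:8].C=[CH:9]C>>C=[C:9](C)[C:1](N)(N)[NH2:8]`?

This step is classed by the bonds that change in it: a carbon-carbon bond forms, a hydrogen-nitrogen bond forms, a carbon-hydrogen bond breaks and a carbon-nitrogen double bond becomes a single bond; the other members are steps that start from two molecules, taken from a public data set and computed anew, that share this pattern. Of a structure only the changing bonds, and which of them have an atom in common, decide on membership; 10 non-hydrogen atoms is the largest member's size.

What are the two molecules? One is guanidine, whose central carbon C1 bears two amino groups and a double bond to N8, and N8 carries one hydrogen. The other is propene, and its reacting atom is the central carbon C9, which bears a methylene end through a double bond, a methyl group and the hydrogen H9.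

What changes between them? C9-H9 breaks, and H9 forms the new bond H9-N8 at the nitrogen. C9 forms the new bond C9-C1 at the central carbon of guanidine, and C1-N8 drops to a single bond. At the saddle point C1, N8, H9 and C9 make up a ring of four atoms.

What is new in the product? C1 is now a saturated carbon with four single bonds, one to C9 and three to amino groups. N8 is one of these amino groups, now with two hydrogens. C9 bears C1 in the place of H9.

In this class two molecules meet at the saddle point; level, geometries and harmonic frequencies: B3LYP-D3(BJ)/def2-SVP, gas phase; both barriers count from the separated molecules. No vibration is ever at rest; what all of them keep at absolute zero is the zero-point energy, and its change enters the barrier. For this step the calculation gives 60.6 kcal/mol in electronic energy and 59.4 kcal/mol with zero-point energy: its correction is -1.2 kcal/mol. -1.8 kcal/mol is the median correction over 75 of the class's steps, and -2.5 kcal/mol to -0.5 kcal/mol holds four in five of them; the step told here lies inside that range. To estimate a further step of this class, take 1.8 kcal/mol off its electronic barrier and expect to be within 1.3 kcal/mol, as for at least four in five counted steps. Tried on this step: 60.6 kcal/mol with 1.8 kcal/mol taken off comes to 58.8 kcal/mol; the calculation gives 59.4 kcal/mol: 0.6 kcal/mol off, inside the margin.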